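`COC(OC)[N+:9]([B-:4](F)(F)[CH2:5][CH:2]=[CH2:3])=[CH2:1]`

Read off the drawing: N9 carries a dimethoxymethyl group and B4 carries two fluorines, in `COC(OC)[N+:9]([B-:4](F)(F)[CH2:5][CH:2]=[CH2:3])=[CH2:1]>>COC(OC)[N:9]([B:4](F)F)[CH2:1][CH2:3][CH:2]=[CH2:5]`. The step drawn here, read from left to right, is a transfer of the allyl group from boron to the imine carbon within the adduct of an allylborane with an imine, over a ring of six, giving an aminoborane. The reactant is one molecule with two formal charges. N9 bears the formal plus charge, is bonded to B4 and has a double bond to the methylene carbon C1. B4 bears the formal minus charge, and its fourth substituent is the allyl group, attached through the methylene carbon C5, with C2 in the middle and the terminal methylene C3 at the far end. C3-C1 forms and C5-B4 breaks. C3-C2 drops to a single bond, C2-C5 rises to a double bond, and N9-C1 drops to a single bond. The calculation has the six reacting atoms C1, N9, B4, C5, C2 and C3 as a chair at the saddle point. New in the product is a four-carbon chain on N9, running through C1, C3 and C2 to the terminal alkene carbon C5. Neither N9 nor B4 has a formal charge now, and B4 bears three substituents: two fluorines and N9. Barriers from the reactant at its lowest located minimum, in electronic energy, in the gas phase, on geometries optimised at B3LYP-D3(BJ)/def2-SVP. From M06-2X/def2-TZVP to ωB97M-V/def2-TZVP this step's barrier goes from 5.3 kcal/mol to 5.5 kcal/mol: by +0.2 kcal/mol. In its class the 192 steps computed alike have a median move of +0.9 kcal/mol; eight of ten of those steps lie between +0.5 kcal/mol and +1.2 kcal/mol: this step lies under the lower end of that span. The barrier at ωB97M-V/def2-TZVP of a next step computed alike is estimated by its barrier at M06-2X/def2-TZVP with the class's median added, give or take 0.4 kcal/mol: no fewer than eight of ten counted steps lay within the allowance. This step itself: 5.3 kcal/mol at M06-2X/def2-TZVP against 5.5 kcal/mol at ωB97M-V/def2-TZVP, 0.2 kcal/mol apart; with the median added 6.2 kcal/mol, 0.7 kcal/mol apart: outside the allowance; on this step the median added makes the miss larger, not smaller. This step belongs to the 192 steps counted.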